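Let us put the same two molecules on the board for both paths: `COC(=O)C[N:9]=[N+:5]=[N-:8]` and `CO/[CH:3]=[CH:7]/C`. We read the ends of the nitrogen chain. N9 carries the methylene of the ester arm, N8 is the terminal atom, and N5 stands between them. Then we read the double bond, where C3 carries the methoxy group and C7 carries the methyl group.

Each end of the chain has to find a carbon, and two bonds form in each case, closing a ring of five atoms. What differs is the pairing. One way, N9-C7 and N8-C3 form, as in `COC(=O)C[N:9]=[N+:5]=[N-:8].CO/[CH:3]=[CH:7]/C>>COC(=O)C[N:9]1[N:5]=[N:8][C@H:3](OC)[C@H:7]1C`. The other way, N9-C3 and N8-C7 form, as in `COC(=O)C[N:9]=[N+:5]=[N-:8].CO/[CH:3]=[CH:7]/C>>COC(=O)C[N:9]1[N:5]=[N:8][C@H:7](C)[C@H:3]1OC`. On both paths, N9-N5 drops to a single bond, and the bond between C3 and C7 drops to a single bond too.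

That leaves us with open questions on the board. How far has each new bond come at each saddle point? Do the two new bonds of a path keep pace with each other? How high is each barrier, and which pairing is favoured?

To talk about progress we need a yardstick: by bond order is meant the Wiberg bond order in the IAO basis, at B3LYP-D3(BJ)/def2-SVP.

Take the pairing of C3 with N8 now. The optimised structure has N9-C7 at 2.14 Å and N8-C3 at 2.19 Å at the transition state of the methoxy-bearing carbon at terminal nitrogen path. N9-C7 has covered 34% of the way to its product bond order, and N8-C3 has covered 35% of the way to its product bond order.

Now we swap the partners, and C3 meets N9 while C7 meets N8. Here the saddle point has N9-C3 at 2.27 Å and N8-C7 at 2.08 Å at the transition state of the methoxy-bearing carbon at substituted nitrogen path. N9-C3 has covered 26% of the way to its product bond order, and N8-C7 has covered 41% of the way to its product bond order.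

Both saddle points are on the board, and we can turn to energies. What follows is electronic energy at ωB97M-V/def2-TZVP on geometries from B3LYP-D3(BJ)/def2-SVP in the gas phase, with each barrier counted from the separated molecules, wherever nothing else is named. Setting the two paths side by side, going from the methoxy-bearing carbon at terminal nitrogen path to the methoxy-bearing carbon at substituted nitrogen path lowers the barrier in electronic energy above the separated molecules at ωB97M-V/def2-TZVP//B3LYP-D3(BJ)/def2-SVP in the gas phase by 4.9 kcal/mol, from 23.4 kcal/mol to 18.5 kcal/mol. The methoxy-bearing carbon at substituted nitrogen path is favoured over the methoxy-bearing carbon at terminal nitrogen path, of the paths computed.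

What sets the two transition states apart? We begin with where they stand along the path, and here the transition state is early in both paths. Next we look at the balance between the new bonds within each path. N8-C3 and N9-C7 are about equally far along at the transition state of the methoxy-bearing carbon at terminal nitrogen path. In the lengths, N8-C3 at the transition state of the methoxy-bearing carbon at terminal nitrogen path, 2.19 Å, is longer than N9-C7, 2.14 Å. We repeat the check on the swapped pairing, where at the transition state of the methoxy-bearing carbon at substituted nitrogen path, N9-C3 is less advanced than N8-C7. The lengths there read the same way, as N8-C7 at the transition state of the methoxy-bearing carbon at substituted nitrogen path, 2.08 Å, is shorter than N9-C3, 2.27 Å.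

And the two rings themselves? They hold the same five ring atoms, with the methoxy group beside a different nitrogen. For these products, the reaction energy in electronic energy between the separate, relaxed molecules of the two sides at ωB97M-V/def2-TZVP//B3LYP-D3(BJ)/def2-SVP in the gas phase on the methoxy-bearing carbon at substituted nitrogen path, -34.8 kcal/mol, is lower than that on the methoxy-bearing carbon at terminal nitrogen path, -32.5 kcal/mol.

We end with the two saddle points once again, where the barrier in electronic energy above the separated molecules at B3LYP-D3(BJ)/def2-SVP in the gas phase on the methoxy-bearing carbon at terminal nitrogen path, 16.3 kcal/mol, is higher than that on the methoxy-bearing carbon at substituted nitrogen path, 11.3 kcal/mol.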